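Start with what the forecaster could see, and what was hidden from it. It had the two drawn molecules, the product, and the list of bonds that change. It had no geometry and no energy. You are in the same position for the next few minutes, so look at the drawings with me.

Partner A is `[C-:7]#[O+:8]`, which bears C7 and O8, and partner B is `[H]/N=[C:9](\N=C)[O:1]C`, which bears O1 and C9. The product is `[H]/N=[C:9](\N=C)[C:7](=[O:8])[O:1]C`. What has to happen? C7 ends up between C9 and O1. In the labels, C7-C9 forms, C7-O1 forms and C9-O1 breaks. The methoxy oxygen O1 leaves one carbon and arrives on another, and three of the labelled atoms make a ring at the saddle point, with O8 outside it.

Now the forecast. The forecaster reasoned that C7 would have to bind C9 and O1 at once while the old bond between those two gives way. It thought that C9 should resist attack, since its nitrogen neighbours and its alkoxy group would feed lone-pair density into it, but that premise is mistaken for the nitrogen doubly bonded to C9, which draws density away from that carbon. The forecaster judged the carbon of partner A to be a weak nucleophile, and it reasoned that O1 would have to be carried across and could leave nowhere else. The forecaster argued that an insertion with no metal to guide it would demand a great deal of bond reorganisation in one go, so it expected a very high barrier. For the geometry, the forecaster pictured the new carbon-carbon bond as only partly made, and it pictured the transfer of oxygen to C7 as further on. The forecaster concluded that both new bonds would still be stretched against the product while the old bond would be weakened, so it expected a central transition state.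

Now you may look at the optimised saddle point. What is the distance between the two carbons? The structure has C7-C9 at 1.66 Å at the transition state, against C7-C9 at 1.53 Å at the product end of the path. For this carbon-carbon contact, the blind forecast of 1.95 Å for C7-C9 at the transition state is 0.29 Å longer than the calculated value.

And the oxygen on its way to C7? Here the saddle point shows C7-O1 at 1.85 Å. The forecast of 1.75 Å for C7-O1 is 0.10 Å shorter than the calculated value and counts as a hit. The bond that is given up can be set beside it: C9-O1 at the transition state, 1.72 Å, is shorter than C7-O1, 1.85 Å.

Lengths are one way to ask how far each bond has come; bond orders are another. A word on the convention: the bond orders are of Wiberg's kind, in the IAO basis and the charges are IAO charges, at B3LYP-D3(BJ)/def2-SVP. On that scale, C7-C9 stands at 75% of its change in bond order at the transition state, and C7-O1 stands at 40% of its change in bond order. So the forecaster's guess that the transfer of oxygen to C7 would be further on than the carbon-carbon bond does not hold. For the old bond, C9-O1 stands at 57% of its change in bond order. What does that make for the set? You find that on average the three forming and breaking bonds stand at 57% of their change in bond order. On the position along the path, the blind forecast that the transition state would be central holds: the transition state is central.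

Only the height is left. Before any energy you need the convention: energies are given in electronic energy at ωB97M-V/def2-TZVP//B3LYP-D3(BJ)/def2-SVP in the gas phase, unless something else is named, and a barrier is counted from the complex of the two partners. Where does the cost sit? Split between the two molecules, the electronic distortion energy of partner A at B3LYP-D3(BJ)/def2-SVP in the gas phase, 0.6 kcal/mol, is smaller than that of partner B, 46.3 kcal/mol. How high is the saddle point, then? The climb comes out as a barrier in electronic energy above the complex of the two partners at ωB97M-V/def2-TZVP//B3LYP-D3(BJ)/def2-SVP in the gas phase that comes to 68.9 kcal/mol. Set against that value, the blind forecast of 55.0 kcal/mol for the barrier in electronic energy above the complex of the two partners at ωB97M-V/def2-TZVP//B3LYP-D3(BJ)/def2-SVP in the gas phase lies 13.9 kcal/mol under the calculated value.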